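Bonds to settle in `Cl/[CH:6]=[CH:8]/[CH:4]=[CH2:9].O=C/[CH:2]=[CH:1]/c1ccco1>>O=C[C@@H:2]1[CH2:9][CH:4]=[CH:8][C@@H:6](Cl)[C@H:1]1c1ccco1`: C9-C2 forms between the methylene end of the diene and the carbon with the formyl group, C6-C1 forms between the chlorine-bearing end of the diene and the carbon with the furan ring, and no bond is cut outright. C9-C4, C8-C6 and C2-C1 each drop to a single bond, and C4-C8 rises to a double bond. The diene is an open chain of four carbons, C6, C8, C4 and C9, with chlorine on C6 as its one substituent and hydrogens elsewhere. The other molecule is an unsaturated aldehyde. Its reacting double bond is C2-C1, with the formyl group on C2 and the furan ring on C1, attached through the ring carbon next to the furan oxygen. In the product, the new ring has six carbons. C6 bears the chlorine and C1 the furan ring, C2 bears the formyl group, and C9 is now a ring methylene. C2, C1 and C6 are stereocentres as drawn. The path taken here is exo, with formyl as the reference group, and s-cis at the carbonyl.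

The numbers of 36 reactions of our own computing, each, as drawn, a Diels-Alder reaction, stand together on a card (a summary in numbers, counted over reactions of one class) of this reaction's class; they all pair a 1-substituted open-chain diene with an (E)-1,2-disubstituted alkene; where a reaction has more than one path, the card counts the one that puts the dienophile's carbonyl, cyano or nitro group on its double bond exo (away from the diene's inner carbons) and places the carbon that bears it 1,3 to the diene's substituted carbon on the new ring; in all they have 12 to 16 non-hydrogen atoms. Energies are electronic energies at ωB97M-V/def2-TZVP//B3LYP-D3(BJ)/def2-SVP in the gas phase; a barrier counts from the separated molecules. The card's median barrier is 18.3 kcal/mol, and eight of ten of its barriers lie between 15.5 kcal/mol and 21.2 kcal/mol. As an estimate for a member left out, the median of the others has a mean absolute error of 1.9 kcal/mol; for 58% of the members it lies within two kcal/mol. This reaction's own estimate, made without it, is 18.5 kcal/mol. This reaction's own calculation finds a barrier of 18.0 kcal/mol. The range of eight in ten of the card's barriers has this one inside it. By 0.5 kcal/mol the estimate is too high: a miss smaller than the card's mean error, 1.9 kcal/mol. For the two forming bonds the card keeps two counts: one of the shorter and one of the longer in each reaction; at the saddle point, for the shorter forming bond (C9-C2 here) eight of ten of the card's reactions have 2.11 Å to 2.21 Å, the card estimates 2.15 Å, and the calculation gives 2.20 Å; for the longer forming bond (C6-C1 here) eight of ten of the card's reactions have 2.24 Å to 2.40 Å, the card estimates 2.33 Å, and the calculation gives 2.22 Å.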